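`CC(C)(C)[C:1]1=[C:2](c2ccco2)[C:9](=[O:10])[C:5](=[O:6])[O:4]1`

Both molecules are drawn as the same five-membered ring of C1, C2, C9, C5 and O4, with a tert-butyl group on C1, a double bond between C1 and C2, and ring carbonyl groups at C9 and C5. The one change sits on C2: the 2-furyl member is `CC(C)(C)[C:1]1=[C:2](c2ccco2)[C:9](=[O:10])[C:5](=[O:6])[O:4]1` and the 3-pyridyl member is `CC(C)(C)[C:1]1=[C:2](c2cccnc2)[C:9](=[O:10])[C:5](=[O:6])[O:4]1`. The step is drawn alike in both. O4-C5 and C5-C9 break, and C5 leaves with O6 as carbon monoxide, with C5-O6 rising to a triple bond. In what remains, O4-C1 rises to a double bond, C2-C1 drops to a single bond and C9-C2 rises to a double bond, which gives a ketene at C9 beside a ketone at C1. The varied group therefore stands on an atom that breaks no bond itself. That atom is next to C9, which gives up C5, and its own bonds to C1 and C9 are both rewritten.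

From the structures alone the forecaster reasoned that a 2-furyl ring would act as a donor and, mistakenly, that it would push electron density into the ring carbonyl; a donor on C2 is cross-conjugated with the C9 carbonyl and donates towards C1 instead. On the forecaster's premise, that push should stabilise the closed reactant. A 3-pyridyl ring would be a weak acceptor and give no such benefit. The forecaster pictured C2 taking on the character of a ketene alpha carbon in the transition state. That carbon should carry developing negative character. An acceptor ring should spread that character out and lower the transition state, while a donor ring should work against it. Both effects should point the same way. The forecaster concluded that the 3-pyridyl member would have the lower barrier by a definite gap.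

What follows is electronic energy at ωB97M-V/def2-TZVP on geometries from B3LYP-D3(BJ)/def2-SVP in the gas phase wherever nothing else is named, with each barrier counted from the reactant at its lowest located minimum. The blind forecast that the 3-pyridyl member would have the lower barrier does not hold: the barrier in electronic energy above the reactant at its lowest located minimum at ωB97M-V/def2-TZVP//B3LYP-D3(BJ)/def2-SVP in the gas phase for the 2-furyl member, 31.5 kcal/mol, is lower than that for the 3-pyridyl member, 33.6 kcal/mol. On the size of the gap, the blind forecast of 1.5 kcal/mol for the gap by which the 3-pyridyl member would lie below the other, both barriers taken in electronic energy above the reactant at its lowest located minimum at ωB97M-V/def2-TZVP//B3LYP-D3(BJ)/def2-SVP in the gas phase, came out 3.6 kcal/mol too large. The barrier in electronic energy above the reactant at its lowest located minimum at ωB97M-V/def2-TZVP//B3LYP-D3(BJ)/def2-SVP in the gas phase of the 3-pyridyl member lies 2.1 kcal/mol above that of the 2-furyl member.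

The next place to look is the saddle point of each member. The group stands on C2, next to C9. The questions there start from C5-C9, the bond at that atom, and then go on to O4-C5. By bond order is meant the Wiberg bond order in the IAO basis, at B3LYP-D3(BJ)/def2-SVP. For these two bonds, the two members are about the same in the O4-C5 distance, the C5-C9 distance, the share of its change in bond order that O4-C5 has made and the share of its change in bond order that C5-C9 has made, all at the transition state. Along the path, the transition state is late in both members.

Where the step ends is the next question, with the ketene and carbon monoxide apart: the reaction energy in electronic energy between the separate, relaxed molecules of the two sides at ωB97M-V/def2-TZVP//B3LYP-D3(BJ)/def2-SVP in the gas phase for the 2-furyl member, 16.0 kcal/mol, and that for the 3-pyridyl member, 16.2 kcal/mol, are about the same. Last come the two barriers once more: the barrier in electronic energy above the reactant at its lowest located minimum at B3LYP-D3(BJ)/def2-SVP in the gas phase for the 2-furyl member, 34.8 kcal/mol, and that for the 3-pyridyl member, 34.2 kcal/mol, are about the same.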